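Notes to self on this pair. Methyl member: `C[C@@H:5]1[CH:8]=[CH:6][CH2:1][S@@:2](=O)[O:9]1>>C/[CH:5]=[CH:8]/[CH:6]=[CH2:1].O=[S:2]=[O:9]`. 3-nitrophenyl member: `O=[N+]([O-])c1cccc([C@H:5]2[CH:8]=[CH:6][CH2:1][S@:2](=O)[O:9]2)c1>>O=[N+]([O-])c1cccc(/[CH:5]=[CH:8]/[CH:6]=[CH2:1])c1.O=[S:2]=[O:9]`. Taken from left to right as drawn, the one reaction is a retro-hetero-Diels-Alder loss of sulfur dioxide from a sultine to a diene and so is the other.

The single change between the two structures is the group on C5: methyl in the methyl member, 3-nitrophenyl in the 3-nitrophenyl member. Everything about the reacting atoms is common to both, so one account covers them. The left-hand side is one molecule, the sultine, a ring of six atoms running C5, C8, C6, C1, S2, O9 and back to C5. C6-C8 is the carbon-carbon double bond of that ring, and S2 also carries a doubly bonded oxygen outside the ring. The right-hand side is two molecules: an open-chain diene with C1, C6, C8 and C5 in a row, and sulfur dioxide, which holds S2 and O9.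

Gone on the right-hand side: the single bonds C1-S2 and C5-O9, so the ring is open. C6-C8 is now a single bond. New on the right-hand side: the double bonds C1-C6 and C5-C8 in the diene, and the double bond S2-O9 in sulfur dioxide.

The group sits directly on C5, an atom whose bonds change. On the left-hand side C5 is bonded to the group, O9 and C8; on the right-hand side C5 is a diene end, double-bonded to C8 and carrying the group. In the methyl member the methyl carbon is bonded straight to C5. In the 3-nitrophenyl member a phenyl ring carbon is bonded to C5, and the nitro group stands further off, on the ring position meta to that carbon.

Only the medium changes; the reaction energies stay electronic and at B3LYP-D3(BJ)/def2-SVP; a reaction energy is, for both members, the difference between the separate, relaxed molecules of the two sides, left-hand side subtracted from right-hand side; the structures of reactants and products were optimised once, in the gas phase, and both media use them; lower means more negative or less positive, and a lower member is named only where the two differ by more than 1.0 kcal/mol. Taken in the gas phase, the reaction energy is 14.7 kcal/mol in the methyl member's case and 9.3 kcal/mol in the 3-nitrophenyl member's, so that the 3-nitrophenyl member lies 5.4 kcal/mol lower. In a conductor-like polarizable continuum model of toluene, 15.1 kcal/mol is computed as the reaction energy of the methyl member, 9.6 kcal/mol as that of the 3-nitrophenyl member; the difference comes to 5.5 kcal/mol, and the lower value belongs to the 3-nitrophenyl member. Run the 3-nitrophenyl member's reaction forwards and the methyl member's backwards, on paper: the energy of that exchange is the 3-nitrophenyl member's reaction energy less the methyl member's. Between the gas phase and the conductor-like model of toluene the shifts in reaction energy are +0.4 kcal/mol for the methyl member, +0.3 kcal/mol for the 3-nitrophenyl member; the difference reads -5.4 kcal/mol in the gas phase and -5.5 kcal/mol in the conductor-like model of toluene and so changes by 0.1 kcal/mol. From 221 reactions of this class 240 pairs were formed and counted: this change of medium shifts a reaction energy by 0.3 kcal/mol and the difference within a pair by 0.2 kcal/mol, median sizes; in eight pairs out of ten the difference changes by at most 0.4 kcal/mol; a lower member is named in the gas phase in 132 pairs; in the conductor-like model of toluene that member stays lower in 125, gives way in none, and the call is too close in 7; this pair was itself counted. For a pair of the class that was not counted, the difference in the conductor-like model of toluene can be put equal to the one in the gas phase, a rule that is off by 0.4 kcal/mol or less eight times out of ten; of the 132 ranked pairs the ranking survives in 125; the 0.2 kcal/mol of a difference compares with 0.3 kcal/mol for a reaction energy on its own: larger, though not double; the counts compare one setting with the other and give no verdict on the continuum model. For this pair the rule is off by 0.1 kcal/mol, a miss within the 0.4 kcal/mol that covers eight pairs in ten; in the gas phase as in the conductor-like model of toluene, the lower reaction energy belongs to the 3-nitrophenyl member.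

How often such an estimate holds was counted on some computed cases of the class; for further cases it may hold less often.

A basis as small as def2-SVP describes oxidised sulfur poorly. On the same geometries the more reliable ωB97M-V/def2-TZVP gives gas-phase reaction energies of +9.9 kcal/mol for the methyl member and +6.1 kcal/mol for the 3-nitrophenyl member.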